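Two methyl groups on one carbon, and a methyl group and a phenyl group on the two ends of a triple bond: these are the groups that the structures place at the reacting atoms of `C[C:2](C)=[S+:7][O-:3].C[C:8]#[C:9]c1ccccc1>>C[C:2]1(C)[S:7][O:3][C:9](c2ccccc2)=[C:8]1C`. As drawn, from left to right, this step is a 1,3-dipolar cycloaddition of a sulfine (a thiocarbonyl oxide) to an alkyne.

What is each molecule? The sulfine `C[C:2](C)=[S+:7][O-:3]` is a chain of three atoms. C2 is doubly bonded to S7, and S7 is singly bonded to O3. S7 carries a formal positive charge and O3 a formal negative charge. C2 bears the two methyl groups and nothing else. The alkyne `C[C:8]#[C:9]c1ccccc1` offers two atoms, C8 and C9, joined by the triple bond. C8 bears a methyl group and C9 bears the phenyl ring. None of the reacting atoms carries a hydrogen.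

Which atoms become joined? The two ends of the sulfine chain are C2 and O3, and each finds a partner in the alkyne. Two bonds form: C2-C8 joins the sulfine carbon to the methyl-bearing alkyne carbon, and O3-C9 joins the oxygen to the phenyl-bearing alkyne carbon.

What becomes of the multiple bonds already present? C2-S7 drops to a single bond. C8-C9, drawn triple, becomes a double bond. The formal charges on S7 and O3 are gone as drawn.

What is new in the product? `C[C:8]1=[C:9](c2ccccc2)[O:3][S:7][C:2]1(C)C` holds a five-membered ring of C2, S7, O3, C9 and C8. C2 is now a saturated ring carbon with its two methyl groups, and the ring's one double bond carries the methyl group and the phenyl group.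

The geometries come from B3LYP-D3(BJ)/def2-SVP; the barriers, electronic energies in the gas phase, count from the separated molecules. This step's barrier is 16.6 kcal/mol at B3LYP-D3(BJ)/def2-SVP and 23.7 kcal/mol at B3LYP-D3(BJ)/def2-TZVP: it moves by +7.1 kcal/mol. Eight of ten of the 511 steps of its class computed alike show a move between +6.9 kcal/mol and +9.8 kcal/mol, with a median of +8.2 kcal/mol: this step lies inside that span. A next step of this class computed alike: its barrier at B3LYP-D3(BJ)/def2-SVP plus the class's median, give or take 1.6 kcal/mol, is what to expect at B3LYP-D3(BJ)/def2-TZVP: it held in eight of ten or more of these steps. Tried on this step: 24.8 kcal/mol expected, 23.7 kcal/mol found at B3LYP-D3(BJ)/def2-TZVP: off by 1.1 kcal/mol, inside the allowance.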